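Question: in the step `COC(=O)[N-:1][N+:5](C)=[CH2:6].NC(=O)[CH:9]=[CH2:7]>>COC(=O)[N:1]1[N:5](C)[CH2:6][C@H:9](C(N)=O)[CH2:7]1`, which bonds change between which atoms, and what barrier does the calculation give for it?

The answer starts at the reacting atoms of `[CH2:6]=[N+:5](C)[N-:1]C(=O)OC`. N1 carries the formal negative charge and the methoxycarbonyl group, and its other neighbour is N5. N5 carries the formal positive charge and a methyl group, and it is joined by a double bond to C6, a methylene end. The atoms N1, N5 and C6 make a chain of three, with N5 in the middle. The other molecule, `[CH2:7]=[CH:9]C(N)=O`, is acrylamide: C9 bears one hydrogen and the primary amide group, and it is joined by a double bond to C7, a methylene end with no substituent.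

As drawn, from left to right, this step is a 1,3-dipolar cycloaddition of an azomethine imine to an alkene.

Two bonds form, each from one end of the chain of three to one carbon of the double bond. C6-C9 forms and joins the methylene end of the azomethine imine to the amide-bearing carbon. N1-C7 forms and joins the ester-bearing nitrogen to the unsubstituted methylene end. C6-N5 drops to a single bond, and C9-C7 drops to a single bond. The transition state of this step is endo, with the carbonyl group of acrylamide s-cis to the C9-C7 double bond. New in the product `COC(=O)[N:1]1[CH2:7][C@@H:9](C(N)=O)[CH2:6][N:5]1C` is a five-membered ring of N1, N5, C6, C9 and C7, in which the two nitrogens are neighbours and carry no formal charge, and C9, with its amide group and one hydrogen, is a stereocentre.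

Electronic energies in the gas phase, barriers from the complex of the two partners; both levels on geometries from B3LYP-D3(BJ)/def2-SVP. At B3LYP-D3(BJ)/def2-SVP the saddle point lies 6.8 kcal/mol below the separated molecules and above the complex to which they first bind, 10.6 kcal/mol below them: the barriers here count from that complex. One caution: in a basis of this size each partner borrows the other's basis functions once the two are close, which lowers the complex and the transition state by a few kcal/mol against the separated molecules (basis-set superposition). +2.4 kcal/mol: by so much this step's barrier moves from B3LYP-D3(BJ)/def2-SVP, 3.8 kcal/mol, to ωB97M-V/def2-TZVP, 6.2 kcal/mol. That move has a median of +3.7 kcal/mol in its class (133 steps computed alike) and runs from +2.5 kcal/mol to +4.4 kcal/mol in eight of ten: this step lies under the lower end of that span. What to allow for on a next step of this class computed alike: 1.2 kcal/mol around the barrier at B3LYP-D3(BJ)/def2-SVP with the class's median added, as in eight of ten or more of these steps. This step's own sum, 7.5 kcal/mol, misses its barrier at ωB97M-V/def2-TZVP by 1.3 kcal/mol: more than the allowance; taken as it is, the barrier at B3LYP-D3(BJ)/def2-SVP misses that at ωB97M-V/def2-TZVP by 2.4 kcal/mol; this step is one of the 133 steps counted.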